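Which bonds change in the step `N#C/[CH:5]=[CH:1]\[CH:2]=[CH2:3].O=C/[CH:6]=[CH:4]/Cl>>N#C[C@@H:5]1[CH:1]=[CH:2][CH2:3][C@H:6](C=O)[C@H:4]1Cl`, and how is its barrier to be read?

The bonds change in a ring of six reacting atoms at the saddle point: C3, C2, C1, C5, C4 and C6, closed by the link from C6 to C3. The step drawn here, read from left to right, is a Diels-Alder reaction. The diene is `[CH2:3]=[CH:2]/[CH:1]=[CH:5]\C#N`: a chain of four carbons with a methylene end at C3, double bonds at C3-C2 and C1-C5, and a cyano group on C5, drawn cis to C2 across C1-C5. The dienophile is `O=C/[CH:6]=[CH:4]/Cl`: C6 carries a formyl group and C4 a chlorine atom, and these two stand trans across the C6-C4 double bond. Two bonds form, C3-C6 and C5-C4. C3-C2, C1-C5 and C6-C4 each drop to a single bond, and C2-C1 rises to a double bond. The product `N#C[C@@H:5]1[CH:1]=[CH:2][CH2:3][C@H:6](C=O)[C@H:4]1Cl` has a new six-membered carbon ring; C5, C4 and C6 are now stereocentres carrying the cyano group, the chlorine atom and the formyl group respectively, and C3 is a ring methylene. With the formyl group as reference group, the transition state is exo, and the carbonyl group on C6 is s-cis: its oxygen lies on the same side of its bond to C6 as the double bond C6-C4.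

Measured from the separated molecules, the two barriers share one level, B3LYP-D3(BJ)/def2-SVP, which also gave geometries and harmonic frequencies; each gas counts as ideal, 1 atm, 298.15 K; in this class two molecules meet at the saddle point. Zero-point energy, thermal enthalpy and entropy all change on the way up; the first two changes, and minus the temperature times the third, make the electronic barrier a free energy of activation. The electronic barrier of this step, 18.8 kcal/mol, becomes 33.9 kcal/mol in free energy: the correction amounts to +15.1 kcal/mol. Two molecules become one unit at the saddle point, so free motion turns into vibration: the entropy term alone comes to +14.3 kcal/mol. Over 3,917 counted steps of the class: a median correction of +15.0 kcal/mol, +14.2 kcal/mol to +15.8 kcal/mol for four in five; this step's correction lies inside that range. To estimate a further step of this class, add 15.0 kcal/mol to its electronic barrier and expect to be within 0.8 kcal/mol, as for at least four in five counted steps. The rule's answer for this step is 33.8 kcal/mol, the calculated barrier 33.9 kcal/mol; they part by 0.1 kcal/mol: inside the margin. This step's electronic barrier is better taken from ωB97M-V/def2-TZVP, which on the same geometries gives 25.8 kcal/mol.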